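`CC[C@@:3]1(c2cc(F)cc(F)c2)[CH2:9][C:4](=O)[O:6]1>>CC[C:3](c1cc(F)cc(F)c1)=[O:6].O=[C:4]=[CH2:9]`

`CC[C@@:3]1(c2ccccc2OC)[CH2:9][C:4](=O)[O:6]1>>CC[C:3](c1ccccc1OC)=[O:6].O=[C:4]=[CH2:9]`

One class holds both reactions shown: taken from left to right as drawn, either one is a [2+2] cycloreversion of a beta-lactone to a ketene and a carbonyl compound.

The two structures differ at one place: the aryl group on C3 is a 3,5-difluorophenyl ring in the 3,5-difluorophenyl member and a 2-methoxyphenyl ring in the 2-methoxyphenyl member. On the left-hand side of each reaction stands one molecule, a four-membered lactone ring with an ethyl group and the aryl group on the same ring carbon. The ring atoms are C3, C9, C4 and O6, in that order. On the right-hand side stand two molecules: an aryl ethyl ketone, which holds C3 and O6, and ketene, which holds C4 and C9. In both members, two bonds of the ring break, C3-C9 and C4-O6. The right-hand side has two double bonds that the left-hand side lacks: C3-O6 rises to a double bond, and C4-C9 rises to a double bond. The changed group stands directly on C3, an atom whose bonds change, on each side: on a ring carbon of the lactone on the left, on the carbonyl carbon of the ketone on the right. Ketene carries no part of it. Within that group, the ring substituents stand on no atom whose bonds change: in the 3,5-difluorophenyl member, fluorine atoms occupy the two meta positions relative to C3; in the 2-methoxyphenyl member, a methoxy group occupies one ortho position.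

The same structures, optimised at B3LYP-D3(BJ)/def2-SVP, are used for both kinds of energy, and the harmonic frequencies come from that level; a reaction energy is, for both members, the difference between the separate, relaxed molecules of the two sides, left-hand side subtracted from right-hand side; the reaction energies compared come from the single level B3LYP-D3(BJ)/def2-SVP, for the gas phase; a difference of 1.0 kcal/mol or less is too close to call; above that, the lower reaction energy is the more negative or less positive one; in the free energies the temperature is 298.15 K and each molecule is an ideal gas at 1 atm; two product molecules have more free motion than the one reactant had, and only the free energy counts that gain of entropy.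

The reaction energies in electronic energy are 26.3 kcal/mol (the 3,5-difluorophenyl member) and 28.5 kcal/mol (the 2-methoxyphenyl member), so that the 3,5-difluorophenyl member lies 2.2 kcal/mol lower.

For the reaction energy in free energy the calculation returns 9.1 kcal/mol for the 3,5-difluorophenyl member and 10.9 kcal/mol for the 2-methoxyphenyl member: a difference of 1.8 kcal/mol, and the 3,5-difluorophenyl member lies lower.

Subtracting the 3,5-difluorophenyl member's reaction energy from the 2-methoxyphenyl member's gives the energy of a formal exchange: the 2-methoxyphenyl member's reaction forwards, the 3,5-difluorophenyl member's backwards.

As the kind of energy changes, the 3,5-difluorophenyl member's reaction energy shifts by -17.2 kcal/mol, the 2-methoxyphenyl member's by -17.6 kcal/mol; the difference was +2.2 kcal/mol and becomes +1.8 kcal/mol: a change of 0.4 kcal/mol.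

Within the class (170 counted pairs from 138 reactions), the median sizes are 17.6 kcal/mol for the shift of a reaction energy and 0.6 kcal/mol for the change of a difference; in eight pairs out of ten the change stays at 1.1 kcal/mol or less; a lower member is named in electronic energy in 136 pairs; in free energy that member stays lower in 124, gives way in none, and the call is too close in 12; that count includes this pair.

In the case of one more pair from this class, the difference in electronic energy serves as the estimate in free energy, to within 1.1 kcal/mol eight times out of ten; the lower member stays the lower in 124 of 136 pairs that can be ranked; the 0.6 kcal/mol of a difference compares with 17.6 kcal/mol for a reaction energy on its own: at least double; the 1.1 kcal/mol reflects how the differences scatter, not how accurate the harmonic treatment is.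

This pair's own difference changes by 0.4 kcal/mol between the two settings, within the rule's 1.1 kcal/mol; in electronic energy as in free energy, the lower reaction energy belongs to the 3,5-difluorophenyl member.

How often such an estimate holds was counted on some computed cases of the class; for further cases it may hold less often.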